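Look at the groups next to the metal in this drawing: `C[C@@H]1CCC[C@@]2(C)[C@H](c3ccoc3)[C:2](=[O:4])[C@H]3O[C@]132.[RuH:1]1<-2<-3<-4<-5<-6(<-[NH2:3]CC[N]1S(=O)(=O)C)<-[cH]1[cH]2[c]3(C(C)C)[cH]6[cH]4[c]51C>>C[C@@H]1CCC[C@@]2(C)[C@H](c3ccoc3)[C@H:2]([OH:4])[C@H]3O[C@]132.[Ru:1]1<-2<-3<-4<-5<-6([NH:3]CC[N]1S(C)(=O)=O)<-[cH]1[c]2([cH]6[cH]5[c]4([cH]31)C(C)C)C`. In the starting complex Ru1 holds cymene and a mesylated ethylenediamine. The cymene ring lends its carbons side-on, with a methyl group and an isopropyl group on that ring. The diamine holds Ru1 through both nitrogens in a five-membered ring, N3 being one of them and the sulfonyl group sitting on the other. Ru1 also holds the hydride H1, and N3 holds H3. The origin of both geometries and energies is OrbMol v2, which is a neural network potential. The partner is a ketone. Its carbonyl C2-O4 lies in a five-membered ring, fused to a six-membered ring and to an epoxide, and C2 is bonded to an epoxide carbon and to a carbon bearing a furan ring. The two drawn molecules form a single complex at the start and at the end. What happens between them? The drawing shows a transfer of two hydrogens, one from ruthenium and one from nitrogen, to a carbonyl group. As the drawing has it, C2-H1 and O4-H3 form while Ru1-H1 and N3-H3 break. Does the hydride travel ahead on its own? The path runs through to the alcohol, and it is less sure that no ion pair, with the hydride alone moved, lies on the way behind a saddle point of its own. What can you say of the shape along the way? No bond lengths are given for the start and the end, as too few were checked. Which hydrogen leads? The hydride still bridges metal and carbon at the transition state, nearer to carbon, while the proton is on the move. Where does each one stand? At the top C2-H1 measures 1.19 Å, and Ru1-H1 reads 1.96 Å at the top. O4-H3 measures 1.38 Å at the top, and N3-H3 stands at 1.15 Å at the top. What of the frame around them? O4-C2 is 1.33 Å at the top, and Ru1-N3 is 2.10 Å at the top. The angle Ru1-H1-C2 measures 144° at the top, and the angle N3-H3-O4 is 166° at the top. And the energies? OrbMol v2 was fitted to ωB97M-V/def2-TZVPD, and a small network trained at this level on like steps corrected the electronic energies. The electronic energies contain no zero-point energy, and a hydrogen moves in this step. Counting starts at the first minimum, in gas-phase electronic energy. From there you climb a barrier that comes to 13.1 kcal/mol. The start is one located arrangement of the partners, in one conformer, which need not be the lowest. The step ends 4.1 kcal/mol above its start. This is a single step of the cycle, from a complex treated as formed.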